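Diazo compound plus trisubstituted alkene, four members, notes for later. Drawing first. The diazo partner is `C[C:3](C)=[N+:8]=[N-:7]`: C3 carries two methyl groups and is bonded to N8, and N8 is bonded to the terminal nitrogen N7. This partner stays the same in all four members. The alkene of the ethoxy member is `CCO[CH:5]=[C:4](C)C`. One end of its double bond, C4, carries two methyl groups; the other end, C5, carries one hydrogen and the ethoxy group.

With labels, the ethoxy reaction is `C[C:3](C)=[N+:8]=[N-:7].CCO[CH:5]=[C:4](C)C>>CCO[CH:5]1[C:3](C)(C)[N:8]=[N:7][C:4]1(C)C`. Two bonds form, C3-C5 and N7-C4. C3-N8 drops to a single bond and C5-C4 drops to a single bond. The product `CCO[CH:5]1[C:3](C)(C)[N:8]=[N:7][C:4]1(C)C` has a five-membered ring made of C3, N8, N7, C4 and C5, with a double bond between N8 and N7 and the ethoxy group still on C5. In that ring C5 is bonded to both C3 and C4, and each of those two carbons carries two methyl groups. At the transition state of the ethoxy, cyclopropyl and ethyl members the reacting atoms form a ring of five atoms.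

What differs is the group on C5, and C5 is an atom of a forming bond. The other three alkenes are `COC[CH:5]=[C:4](C)C` for methoxymethyl, `C[C:4](C)=[CH:5]C1CC1` for cyclopropyl and `CC[CH:5]=[C:4](C)C` for ethyl. Their products are `COC[CH:5]1[C:3](C)(C)[N:8]=[N:7][C:4]1(C)C`, `C[C:3]1(C)[N:8]=[N:7][C:4](C)(C)[CH:5]1C1CC1` and `CC[CH:5]1[C:3](C)(C)[N:8]=[N:7][C:4]1(C)C`, with the same ring each time. Sorting by the atom attached to C5: the ethoxy member has an oxygen there, and the other three have a carbon. Sorting by whether the group holds an oxygen at all: ethoxy and methoxymethyl do, directly on C5 in ethoxy and one methylene carbon away in methoxymethyl. The cyclopropyl group puts a carbon of a three-membered ring on C5. The ethyl group is a plain chain of two carbons with its methylene on C5.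

Now what one would expect from these drawings alone. The forecaster reasoned that a diazo compound would react best with an electron-poor alkene. It reasoned that these alkenes were already rich from the two methyl groups on C4. The forecaster argued that anything making the double bond richer should slow the reaction, and it thought that anything pulling electron density away should help. The forecaster judged the ethoxy group a strong donor straight onto the alkene, and it expected the highest barrier there. It also expected repulsion from the oxygen lone pair at the point where C3 would approach. The forecaster thought that the insulated methoxymethyl group would act as a mild inductive acceptor and would lower the barrier slightly against a plain alkyl group. Ethyl should serve as the neutral reference, a weak donor. Cyclopropyl should be a modest donor too, but its bent bonds should conjugate with charge or radical character developing at C5. The forecaster expected that this help would outweigh the donation and would put cyclopropyl a little below ethyl. The barriers should then climb from methoxymethyl through cyclopropyl and ethyl to ethoxy.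

Time for energies. The level is ωB97M-V/def2-TZVP//B3LYP-D3(BJ)/def2-SVP in the gas phase, the energies are given in electronic energy and a barrier is counted from the separated molecules, unless something else is named. The blind forecast that the barriers would rise in the order the methoxymethyl member, the cyclopropyl member, the ethyl member and the ethoxy member holds as far as the calculation tells them apart: in rising order of the barrier in electronic energy above the separated molecules at ωB97M-V/def2-TZVP//B3LYP-D3(BJ)/def2-SVP in the gas phase: the methoxymethyl member, 13.9 kcal/mol, and the cyclopropyl member, 14.8 kcal/mol, and the ethyl member, 14.9 kcal/mol, about the same; the ethoxy member, 16.1 kcal/mol. Across the four alkenes that makes a range of 2.2 kcal/mol between the lowest and the highest value of the barrier in electronic energy above the separated molecules at ωB97M-V/def2-TZVP//B3LYP-D3(BJ)/def2-SVP in the gas phase in the series.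

What else moves from member to member? Begin with the full trip from the two molecules to the ring. In rising order of the reaction energy in electronic energy between the separate, relaxed molecules of the two sides at ωB97M-V/def2-TZVP//B3LYP-D3(BJ)/def2-SVP in the gas phase: the methoxymethyl member, -45.0 kcal/mol; the cyclopropyl member, -43.5 kcal/mol, and the ethyl member, -43.1 kcal/mol, about the same; the ethoxy member, -40.2 kcal/mol.

How long is the forming bond at the carbon with the varied group, at the transition state? In rising order of the length of C3-C5 at the transition state: the ethoxy member, 2.26 Å; the methoxymethyl member, 2.30 Å, and the ethyl member, 2.31 Å, and the cyclopropyl member, 2.32 Å, about the same.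

Bond order gives a second view of the same point on the path. The bond orders are of Wiberg's kind, in the IAO basis, at B3LYP-D3(BJ)/def2-SVP. Take the ethoxy member, with its oxygen on C5: C3-C5 has made 35% of its change in bond order at the transition state of the ethoxy member, and N7-C4 has made 30% of its change in bond order. C3-C5 and N7-C4 are about equally far along at the transition state of the ethoxy member. Now one figure per member for the pair of forming bonds. The two forming bonds have made 31% of their change in bond order on average at the transition state of the methoxymethyl member, and the two forming bonds have made 31% of their change in bond order on average at the transition state of the cyclopropyl member. For the remaining two, the two forming bonds have made 32% of their change in bond order on average at the transition state of the ethyl member, and the two forming bonds have made 32% of their change in bond order on average at the transition state of the ethoxy member. As for the place on the path, the transition state is early in all four members.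

Then the evenness of the change in the two forming bonds. The methoxymethyl alkene comes with a synchronicity of 0.94 at the transition state of the methoxymethyl member, and the ethyl alkene with a synchronicity of 0.94 at the transition state of the ethyl member. The cyclopropyl alkene has a synchronicity of 0.96 at the transition state of the cyclopropyl member, and the ethoxy alkene has a synchronicity of 0.92 at the transition state of the ethoxy member.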